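`C#[C:4][CH:7](C)[NH:8]C=O`

Three atoms make up the ring in which the bonds change at the saddle point: C7, C4 and H7. In the reactant `C#[C:4][CH:7](C)[NH:8]C=O` the carbon C7 carries four things: a methyl group, the hydrogen H7, the nitrogen N8 of the formamide unit, and C4, the inner carbon of the ethynyl group. The whole step reads `C#[C:4][CH:7](C)[NH:8]C=O>>C/[C-:7]=[NH+:8]/C=O.C#[CH:4]`.

What has to happen to these atoms? C7-C4 breaks and C7-H7 breaks, while C4-H7 forms. The hydrogen thus passes from C7 to the neighbouring alkyne carbon, and that carbon leaves with it as `C#C`. What stays is `C/[C-:7]=[NH+:8]/C=O`, drawn with a negative formal charge on C7 and a positive one on N8. C7-N8, drawn single in the reactant, rises to a double bond in this product.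

One molecule becomes two, and the fragment left over is drawn with separated formal charges. How high is the saddle point above the reactant, and where does the product pair lie?

Before any energy, the convention: unless something else is named, an energy here is an electronic energy at B3LYP-D3(BJ)/def2-SVP in the gas phase, and a barrier is counted from the minimum at the reactant end of the path. The saddle point and the minima on both sides of it were optimised at that level, and every other level is a single point on those structures.

At the geometry's own level the three-atom ring is reached with an 86.5 kcal/mol barrier in electronic energy above the minimum at the reactant end of the path at B3LYP-D3(BJ)/def2-SVP in the gas phase. For the product side the computation yields a reaction energy of 67.9 kcal/mol in electronic energy between the minima at the two ends of the path at B3LYP-D3(BJ)/def2-SVP in the gas phase.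

What happens to these two numbers when the dispersion term is left out and everything else is kept? The climb then comes out as an 86.3 kcal/mol barrier in electronic energy above the minimum at the reactant end of the path at B3LYP/def2-SVP//B3LYP-D3(BJ)/def2-SVP in the gas phase. Set against the starting level, going from B3LYP-D3(BJ)/def2-SVP to B3LYP/def2-SVP//B3LYP-D3(BJ)/def2-SVP, in electronic energy in the gas phase, moves the barrier, counted from the minimum at the reactant end of the path, by 0.2 kcal/mol, which counts as about the same. The two ends of the path are separated by a reaction energy of 65.5 kcal/mol in electronic energy between the minima at the two ends of the path at B3LYP/def2-SVP//B3LYP-D3(BJ)/def2-SVP in the gas phase.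

Which barrier does the next level give, one that differs both in its functional and in its basis set? The single points yield a 91.5 kcal/mol barrier in electronic energy above the minimum at the reactant end of the path at M06-2X/def2-TZVP//B3LYP-D3(BJ)/def2-SVP in the gas phase. As for the shift, going from B3LYP-D3(BJ)/def2-SVP to M06-2X/def2-TZVP//B3LYP-D3(BJ)/def2-SVP, in electronic energy in the gas phase, raises the barrier, counted from the minimum at the reactant end of the path, by 5.0 kcal/mol. The product pair is found with a reaction energy of 68.5 kcal/mol in electronic energy between the minima at the two ends of the path at M06-2X/def2-TZVP//B3LYP-D3(BJ)/def2-SVP in the gas phase.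

One level remains, with the same basis set as the one just used. How does the passage of H7 from C7 to C4 come out there? For the two ends of the path it has a reaction energy of 66.2 kcal/mol in electronic energy between the minima at the two ends of the path at ωB97M-V/def2-TZVP//B3LYP-D3(BJ)/def2-SVP in the gas phase. The saddle point stands at an 89.6 kcal/mol barrier in electronic energy above the minimum at the reactant end of the path at ωB97M-V/def2-TZVP//B3LYP-D3(BJ)/def2-SVP in the gas phase. Against the level of the geometry, going from B3LYP-D3(BJ)/def2-SVP to ωB97M-V/def2-TZVP//B3LYP-D3(BJ)/def2-SVP, in electronic energy in the gas phase, raises the barrier, counted from the minimum at the reactant end of the path, by 3.1 kcal/mol.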